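I start with the ring of five reacting atoms in `C1CC1[N+:6](=[CH2:4])[O-:5].CS(=O)(=O)[C:3]#[N:1]>>CS(=O)(=O)[C:3]1=[N:1][CH2:4][N:6](C2CC2)[O:5]1`: C4, N6, O5, C3 and N1. The step drawn here, read from left to right, is a 1,3-dipolar cycloaddition of a nitrone to a nitrile. Partner A is `[CH2:4]=[N+:6]([O-:5])C1CC1`, which bears C4, O5 and N6, and partner B is `CS(=O)(=O)[C:3]#[N:1]`, which bears N1 and C3.

Now I read the drawing. Two bonds form: C4-N1 and O5-C3. Those two close the ring. C4 is a methylene end, double-bonded to N6. C4-N6 drops to a single bond. N6 carries the cyclopropyl group and O5, with a formal positive charge on N6 and a formal negative charge on O5. C3 carries the methylsulfonyl group and a triple bond to N1. N1-C3 ends as a double bond. The drawing shows no bond that breaks.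

My questions are set. How long are the new bonds at the transition state? How far has each come? Which partner gives electrons, and what does each pay for its shape? How high is the climb? I take them in turn.

The optimised transition state has a single imaginary frequency of 437i cm-1. In it I find 2.07 Å for C4-N1 and 1.79 Å for O5-C3 at the transition state. The new ring then settles at a C4-N1 distance of 1.47 Å at the product end of the path and an O5-C3 distance of 1.36 Å.

Bond orders come next. By bond order is meant the Wiberg bond order in the IAO basis, by charge the IAO charge, at B3LYP-D3(BJ)/def2-SVP. The new bonds stand at C4-N1 with a bond order of 0.39 at the transition state and O5-C3 with a bond order of 0.49. The bonds already present in the partners stand at C4-N6 with a bond order of 1.41, N1-C3 with a bond order of 2.40 and N6-O5 with a bond order of 1.10. As progress, the two forming bonds have made 41% of their change in bond order on average. Where does that place the structure on the path? The transition state is central, and along the path the bonds change in one stage.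

Which partner gives electrons? Partner A has given up 0.15 e of charge at the transition state, and partner B has taken up 0.15 e of charge at the transition state. I turn to energies now, with one convention: unless something else is named, an energy here is an electronic energy at ωB97M-V/def2-TZVP on geometries from B3LYP-D3(BJ)/def2-SVP in the gas phase, and a barrier is counted from the separated molecules. The orbitals speak to the same question. The gap from the HOMO of partner B to the LUMO of partner A at B3LYP-D3(BJ)/def2-SVP, 8.5 eV, is larger than the gap from the HOMO of partner A to the LUMO of partner B at B3LYP-D3(BJ)/def2-SVP, 4.8 eV.

What does the shape cost? The electronic distortion energy of partner B at B3LYP-D3(BJ)/def2-SVP in the gas phase, 8.5 kcal/mol, is smaller than that of partner A, 20.2 kcal/mol. Against that stands an electronic interaction energy of -29.3 kcal/mol between the two distorted partners at the transition state at B3LYP-D3(BJ)/def2-SVP in the gas phase.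

How high is the climb? The calculation gives a barrier in electronic energy above the separated molecules at ωB97M-V/def2-TZVP//B3LYP-D3(BJ)/def2-SVP in the gas phase that comes to 4.8 kcal/mol. Where does the step end? It ends with a reaction energy in electronic energy between the separate, relaxed molecules of the two sides at ωB97M-V/def2-TZVP//B3LYP-D3(BJ)/def2-SVP in the gas phase that comes to -35.0 kcal/mol.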